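The case pairs `O=[C:6]=[NH:7]` with `C=[CH:4][C:1](C)(N)[OH:3]`. In the second molecule C1 is a fully substituted carbon: it carries a methyl group, an amino group, the hydroxyl oxygen O3 with its hydrogen H3, and the vinyl group, which is attached through C4. In the other partner C6 stands between an oxygen and N7, doubly bonded to each as drawn, and N7 bears one hydrogen. The products are `C=[CH:4][C:6](=O)[NH2:7]` and `C[C:1](N)=[O:3]`.

Setting the two sides against each other gives the bookkeeping. C6-C4 forms, and the vinyl group thereby ends up on the carbon of the former cumulated unit. N7-H3 forms as well. C1-C4 breaks and O3-H3 breaks, which releases the vinyl group and the hydroxyl hydrogen from the same molecule. C1-O3 rises to a double bond, while C6-N7 drops to a single bond. The atoms C1, O3, H3, N7, C6 and C4 are linked in a closed sequence by these bonds, and at the transition state the reacting atoms form a ring of six atoms.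

The drawing leaves several matters open. Does the transfer of the vinyl carbon go along with the transfer of the hydrogen, or does one of them come ahead of the other? Are there separate stages along the path? Where on the path does the transition state lie, and how high is it?

Two conventions are needed for what comes next: by bond order is meant the Wiberg bond order in the IAO basis, and unless something else is named, an energy here is an electronic energy at B3LYP-D3(BJ)/def2-SVP in the gas phase, and a barrier is counted from the complex of the two partners.

At the reactant end of the path the items of interest are the distance between C4 and C6, the contact of H3 with N7, and the state of the two bonds that are to break: at 1% of the stretch of the path in which the bonds change the electronic energy at B3LYP-D3(BJ)/def2-SVP in the gas phase is 16.9 kcal/mol above the complex of the two partners, with C6-C4 at 2.37 Å (bond order 0.08), N7-H3 at 1.78 Å (0.10), C1-C4 at 1.54 Å (0.95), O3-H3 at 0.97 Å (0.77).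

On the sequence of the carbon and hydrogen transfers, the calculation finds that along the path C6-C4 changes before N7-H3, and likewise along the path O3-H3 lags behind C6-C4. For the two bonds to H3 themselves, along the path O3-H3 and N7-H3 change together. As to the number of stages, along the path the bonds change in one stage.

The next matter is the location of the summit. In the computed profile the transition state comes at 56% of the stretch of the path in which the bonds change, and judged by how far the bond changes have come, the transition state is early. Its height comes out as a barrier of 45.2 kcal/mol in electronic energy above the complex of the two partners at B3LYP-D3(BJ)/def2-SVP in the gas phase. A single-point evaluation on the same geometry yields a barrier of 53.1 kcal/mol in electronic energy above the complex of the two partners at ωB97M-V/def2-TZVP//B3LYP-D3(BJ)/def2-SVP in the gas phase.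

What remains is the product end, where the same four distances and bond orders are to be inspected again, now with the former H3 attached to N7 and the vinyl carbon to C6: at 99% of the stretch of the path in which the bonds change the electronic energy at B3LYP-D3(BJ)/def2-SVP in the gas phase is 1.0 kcal/mol above the complex of the two partners, with C6-C4 at 1.51 Å (bond order 0.96), N7-H3 at 1.04 Å (0.80), C1-C4 at 2.31 Å (0.06), O3-H3 at 1.64 Å (0.11).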